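What could the forecaster see, and what not? It saw the drawn structures, the bonds that change, the level and the medium, and it saw no number of the calculation. The reaction as drawn is `c1cc(c2c(c1)n(c(c([c:5]2[O-:8])C(N(c1ccccc1)C)=O)=O)C)N(C)C.[Br:6][CH2:3]C=C>>O=C(c1[c:5]([O:8][CH2:3]C=C)c2c(cccc2N(C)C)n(c1=O)C)N(c1ccccc1)C.[Br-:6]`. What happens here is a halide displacement at carbon by an aryloxide. The substrate bears its formal negative charge on O8, which sits on C5 of a fused ring system; the allyl bromide carries Br6 on its methylene carbon C3. O8-C3 forms, C3-Br6 breaks, and the product side holds a neutral molecule and a bromide ion. What has to be known? How high the barrier is, and how long the two changing bonds are at the transition state.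

The forecaster reasoned that O8 would attack C3 from the back while bromide left. It judged this oxygen a weak nucleophile for an oxyanion because it expected the charge to be spread over O8 and the two carbonyl groups. That stabilization should be partly surrendered at the transition state, so the barrier should stand well above that of a simple alkoxide. Two features were expected to lower it: the primary allylic carbon C3 with its vinyl neighbour, and bromide as a good leaving group. The forecaster thought that the groups flanking O8 would restrict the approach only somewhat. The forecaster guessed one figure for the barrier. The forecaster reasoned that a stabilized anion would make the transition state fairly central or slightly late, and it guessed a length for each of the two bonds from that.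

How high, then, is the barrier? Behind the energies and coordinates stands a neural network potential, OrbMol v2. The scale is gas-phase electronic energy, from the complex of both partners, except where stated. The calculation shows an 18.4 kcal/mol barrier. The blind guess of 15.0 kcal/mol for the barrier lay 3.4 kcal/mol too low. The path started from a single initial conformer.

Now the bonds. GFN2-xTB supplied the Wiberg bond orders and the charges. How far has each changed at the transition state? There the computed structure has an O8-C3 bond order of 0.34 in the transition state, a C3-Br6 bond order of 0.41 and a C5-O8 bond order of 1.34. What of the charge? The substrate has given up charge at the saddle point, and the allyl bromide has taken up charge at the transition state. What angle do O8, C3 and Br6 make? The optimised saddle point shows O8-C3-Br6 at 166° in the transition structure.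

That leaves the two lengths. On the bromine side, the computed structures have a C3-Br6 separation of 1.98 Å in the path's first minimum and C3-Br6 at 2.53 Å in the transition state. The forecast of 2.40 Å for C3-Br6 was 0.13 Å too short. For the oxygen, the calculation places O8-C3 at 1.45 Å in the path's last minimum and O8-C3 at 1.99 Å at the saddle. The forecast of 2.03 Å for O8-C3 lay 0.04 Å too long. The potential imitates ωB97M-V in def2-TZVPD.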